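As drawn, `COC(=O)c1ccc([CH2:5][CH2:3][S@:7](C)=[O:8])cc1>>COC(=O)c1ccc([CH:5]=[CH2:3])cc1.C[S:7][OH:8]` has a methylsulfinyl group on C3 and a para-substituted benzene ring on C5, and the two methylene carbons C3 and C5 are bonded to each other. The step drawn here, read from left to right, is a sulfoxide syn elimination. The reactant is a methyl benzoate whose ring bears, para to the ester group, a chain that ends at sulfur. C5 stands on the ring and carries H5 and a second hydrogen, while C3 stands on S7. S7 carries a methyl group and O8, and its configuration is specified in the drawing. The link between sulfur and oxygen is drawn double on the left of the arrow and single on the right, where S7 has lost its stereocentre. Two products are drawn. One is a styrene, in which C5 and C3 are the two alkene carbons, with C5 attached to the ring and C3 as the methylene end. The other is methanesulfenic acid, in which S7 bears the methyl group and O8, and O8 bears the former H5. Between these structures, H5 passes from C5 to O8: the H5-C5 bond breaks and the H5-O8 bond forms. The C3-S7 bond breaks as well. C5-C3 rises to a double bond. A solvent model enters by single points alone, on the geometries optimised in the gas phase; each barrier stands above the reactant at its lowest located minimum; every barrier here is an electronic energy at B3LYP-D3(BJ)/def2-SVP. From a conductor-like polarizable continuum model of acetonitrile to the SMD (solvation model based on density) continuum model of acetonitrile this step's barrier goes from 24.7 kcal/mol to 23.8 kcal/mol, a shift of -0.9 kcal/mol with the change of model. Looking at all 96 counted steps of this class, the same change of model shifts the barrier by -0.8 kcal/mol in the median, and by -1.0 kcal/mol to -0.4 kcal/mol in eight of ten; this step is one of the counted; it lies within that span. For a further step that belongs to this class, the barrier in the SMD model of acetonitrile is estimated as the one in the conductor-like model of acetonitrile less 0.8 kcal/mol, plus or minus 0.4 kcal/mol, the span's greatest distance from the median; the margin is as wide as the shift scatters in the class and says nothing of a model's accuracy. Taking this step as the case, 24.7 kcal/mol less 0.8 kcal/mol is 23.9 kcal/mol; the barrier computed in the SMD model of acetonitrile is 23.8 kcal/mol, and that leaves 0.1 kcal/mol, inside the margin; had nothing been taken off, 0.9 kcal/mol would lie between the two. On the same geometries the more reliable ωB97M-V/def2-TZVP puts this step's gas-phase barrier 11.0 kcal/mol higher than B3LYP-D3(BJ)/def2-SVP does.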